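I start with what sits on the reacting atoms. Here is the reaction: `CC(=O)O/[CH:8]=[CH:1]/[CH:5]=[CH2:4].CC(=O)OC[CH:6]=[O:9]>>CC(=O)OC[C@@H:6]1[C@H:8](OC(C)=O)[CH:1]=[CH:5][CH2:4][O:9]1`. C8 carries the ester oxygen of an acetate, and C4 is a bare methylene end. C6 is an aldehyde carbon bearing an acetoxymethyl group, and O9 is its carbonyl oxygen. As drawn, from left to right, this step is a hetero-Diels-Alder reaction of a diene with a heterodienophile. Now I read off the changes. C8-C6 forms and C4-O9 forms, and these two bonds close a six-membered ring. C1-C5 rises to a double bond. C8-C1 and C5-C4 each drop to a single bond. C6-O9 drops to a single bond too.

The forecaster reasoned that an aldehyde would be only a moderate partner with no Lewis acid present. It reasoned that the acetoxymethyl group would help a little through inductive withdrawal. The forecaster expected the ester oxygen on C8 to help more by raising the nucleophilicity of the diene. It reasoned that losing the strong carbonyl pi bond would cost more than losing an alkene pi bond. The forecaster concluded that the step should release less energy than an all-carbon cycloaddition would.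

I fix the convention now. Unless something else is named, an energy here is an electronic energy at ωB97M-V/def2-TZVP on geometries from B3LYP-D3(BJ)/def2-SVP in the gas phase and a barrier is counted from the separated molecules. Next comes the height of the climb. The calculation gives a 22.8 kcal/mol barrier at ωB97M-V/def2-TZVP//B3LYP-D3(BJ)/def2-SVP in the gas phase, in electronic energy, above the separated molecules. The blind forecast of 26.0 kcal/mol for the barrier in electronic energy above the separated molecules at ωB97M-V/def2-TZVP//B3LYP-D3(BJ)/def2-SVP in the gas phase was 3.2 kcal/mol too high.

I change the zero next. The two partners can also sit together as a complex. Starting from there, I get a 25.5 kcal/mol barrier at ωB97M-V/def2-TZVP//B3LYP-D3(BJ)/def2-SVP in the gas phase, in electronic energy, above the complex of the two partners. I want the gap between the two zeros at the geometry's own level. Counted from the complex of the two partners the barrier in electronic energy at B3LYP-D3(BJ)/def2-SVP in the gas phase is 6.0 kcal/mol higher than counted from the separated molecules. One caution: in a basis of this size each partner borrows the other's basis functions once the two are close, which lowers the complex and the transition state by a few kcal/mol against the separated molecules (basis-set superposition).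

I now keep the structures fixed and swap the method. One set of structures, the saddle point and the minima on both sides as optimised at B3LYP-D3(BJ)/def2-SVP, gives a barrier in electronic energy above the separated molecules in the gas phase of 15.9 kcal/mol at B3LYP-D3(BJ)/def2-SVP, 22.0 kcal/mol at B3LYP-D3(BJ)/def2-TZVP, 22.7 kcal/mol at M06-2X/def2-TZVP and 22.8 kcal/mol at ωB97M-V/def2-TZVP. I take the shifts one at a time. In electronic energy in the gas phase, the change from B3LYP-D3(BJ)/def2-SVP to B3LYP-D3(BJ)/def2-TZVP//B3LYP-D3(BJ)/def2-SVP raises the barrier, counted from the separated molecules, by 6.1 kcal/mol. In electronic energy in the gas phase, the change from B3LYP-D3(BJ)/def2-SVP to M06-2X/def2-TZVP//B3LYP-D3(BJ)/def2-SVP raises the barrier, counted from the separated molecules, by 6.8 kcal/mol.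

Solvent comes last. At B3LYP-D3(BJ)/def2-SVP, in electronic energy, a conductor-like polarizable continuum model of acetonitrile in place of the gas phase raises the barrier, counted from the separated molecules, by 3.1 kcal/mol. At B3LYP-D3(BJ)/def2-SVP, in electronic energy, the SMD (solvation model based on density) continuum model of acetonitrile in place of the gas phase raises the barrier, counted from the separated molecules, by 2.8 kcal/mol. Then I turn to the second solvent. At B3LYP-D3(BJ)/def2-SVP, in electronic energy, a conductor-like polarizable continuum model of toluene in place of the gas phase raises the barrier, counted from the separated molecules, by 1.7 kcal/mol. At B3LYP-D3(BJ)/def2-SVP, in electronic energy, the SMD (solvation model based on density) continuum model of toluene in place of the gas phase raises the barrier, counted from the separated molecules, by 1.9 kcal/mol.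

Now I go to where the step leads. The path ends with a reaction energy of -25.3 kcal/mol at ωB97M-V/def2-TZVP//B3LYP-D3(BJ)/def2-SVP in the gas phase, in electronic energy, between the minima at the two ends of the path. I also note a reaction energy of -22.3 kcal/mol at B3LYP-D3(BJ)/def2-SVP in the gas phase, in electronic energy, between the minima at the two ends of the path. My final figure is a reaction energy of -30.5 kcal/mol at ωB97M-V/def2-TZVP//B3LYP-D3(BJ)/def2-SVP in the gas phase, in electronic energy, between the separate, relaxed molecules of the two sides. The blind forecast of -20.0 kcal/mol for the reaction energy in electronic energy between the separate, relaxed molecules of the two sides at ωB97M-V/def2-TZVP//B3LYP-D3(BJ)/def2-SVP in the gas phase was 10.5 kcal/mol too high.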